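Let us begin with the bonds that have to be made and broken in `COC(C[C:8]#[CH:1])OC.C1CO[BH:6]O1>>COC(C/[CH:8]=[CH:1]/[B:6]1OCCO1)OC`. C1-B6 forms, C8-H6 forms, and B6-H6 breaks. On the left, C1 is the terminal carbon of the triple bond and carries a hydrogen of its own. C8 is the inner carbon, joined to a methylene group, and that group is joined to a carbon bearing two methoxy groups. The other molecule, `[BH:6]1OCCO1`, is a five-membered ring of boron, two oxygens and two carbons, and its boron carries one hydrogen. On the right, B6 is bonded to C1, the former H6 is bonded to C8, and C1-C8 is drawn double where it was drawn triple.

The step drawn here, read from left to right, is a hydroboration of an alkyne by a free monomeric borane, boron and hydrogen adding to one side over four centres.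

We should be clear about where our structures come from. The saddle point and the minima on both sides were optimised at B3LYP-D3(BJ)/def2-SVP, and every other level we write on this board is a single point on those geometries. Three questions stand open. How high is the saddle point above the two separate molecules? How much energy does the whole step release? And how far does each number differ from one level to the next?

The setting, unless another is named: electronic energy, B3LYP-D3(BJ)/def2-SVP, the gas phase, with a barrier measured from the separated molecules.

We start with the level that gave us the geometries. There the calculation finds a barrier that comes to 31.5 kcal/mol above the separated molecules, in electronic energy at B3LYP-D3(BJ)/def2-SVP in the gas phase. For the step as a whole, read from left to right, we write down a reaction energy that comes to -53.0 kcal/mol between the separate, relaxed molecules of the two sides, in electronic energy at B3LYP-D3(BJ)/def2-SVP in the gas phase.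

Now we keep the basis set and the structures for the next two entries on the board. Taking the dispersion term off, we have a barrier that comes to 36.6 kcal/mol above the separated molecules, in electronic energy at B3LYP/def2-SVP//B3LYP-D3(BJ)/def2-SVP in the gas phase. Beside it goes a reaction energy that comes to -48.5 kcal/mol between the separate, relaxed molecules of the two sides, in electronic energy at B3LYP/def2-SVP//B3LYP-D3(BJ)/def2-SVP in the gas phase. At B3LYP-D3(BJ)/def2-SVP, in electronic energy, the D3(BJ) dispersion term lowers the barrier, counted from the separated molecules, by 5.1 kcal/mol.

A different name comes next, with the dispersion term back in place. This single point brings a barrier that comes to 25.0 kcal/mol above the separated molecules, in electronic energy at PBE0-D3(BJ)/def2-SVP//B3LYP-D3(BJ)/def2-SVP in the gas phase. Its companion entry is a reaction energy that comes to -57.5 kcal/mol between the separate, relaxed molecules of the two sides, in electronic energy at PBE0-D3(BJ)/def2-SVP//B3LYP-D3(BJ)/def2-SVP in the gas phase. From B3LYP-D3(BJ)/def2-SVP to PBE0-D3(BJ)/def2-SVP//B3LYP-D3(BJ)/def2-SVP the barrier, counted from the separated molecules, falls by 6.5 kcal/mol; both barriers are in electronic energy in the gas phase.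

That leaves the basis set, and we keep the dispersion term for both remaining pairs of entries. The next single point brings a barrier that comes to 33.4 kcal/mol above the separated molecules, in electronic energy at B3LYP-D3(BJ)/6-31G(d)//B3LYP-D3(BJ)/def2-SVP in the gas phase. Next to that entry we write a reaction energy that comes to -52.6 kcal/mol between the separate, relaxed molecules of the two sides, in electronic energy at B3LYP-D3(BJ)/6-31G(d)//B3LYP-D3(BJ)/def2-SVP in the gas phase. From B3LYP-D3(BJ)/def2-SVP to B3LYP-D3(BJ)/6-31G(d)//B3LYP-D3(BJ)/def2-SVP the barrier, counted from the separated molecules, rises by 1.9 kcal/mol; both barriers are in electronic energy in the gas phase.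

One pair remains on our list. The final single point brings a barrier that comes to 36.4 kcal/mol above the separated molecules, in electronic energy at B3LYP-D3(BJ)/def2-TZVP//B3LYP-D3(BJ)/def2-SVP in the gas phase. Beside it we write a reaction energy that comes to -47.7 kcal/mol between the separate, relaxed molecules of the two sides, in electronic energy at B3LYP-D3(BJ)/def2-TZVP//B3LYP-D3(BJ)/def2-SVP in the gas phase. From B3LYP-D3(BJ)/def2-SVP to B3LYP-D3(BJ)/def2-TZVP//B3LYP-D3(BJ)/def2-SVP the barrier, counted from the separated molecules, rises by 4.9 kcal/mol; both barriers are in electronic energy in the gas phase.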